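Which bonds have to be made and which broken in `CO[C:1]1=[C:4](OC(C)=O)[CH2:9][N:3]=[N:6][CH2:2]1>>CO[C:1]([C:4](OC(C)=O)=[CH2:9])=[CH2:2].[N:3]#[N:6]`? As drawn, from left to right, this step is a retro-Diels-Alder loss of dinitrogen from a 3,6-dihydropyridazine to a diene. Two bonds break, C9-N3 and C2-N6, and no two atoms that start apart become bonded. What are you looking at on the left? You have a six-membered ring of four carbons and two nitrogens: C1 is double-bonded to C4, C4 is joined to C9, C9 to N3, N3 is double-bonded to N6, N6 is joined to C2, and C2 is joined to C1. What sits on those atoms? C1 carries a methoxy group, C4 carries an acetoxy group through its oxygen, and C9 and C2 are methylene carbons with two hydrogens each. And on the right? You find two molecules, the diene `[CH2:2]=[C:1](OC)[C:4](=[CH2:9])OC(C)=O` and dinitrogen, `[N:3]#[N:6]`. In the diene, C9-C4 rises to a double bond and C1-C2 rises to a double bond, while C4-C1 drops to a single bond. In dinitrogen, N6-N3 rises to a triple bond. C9 and C2 are the methylene ends of the diene, and C1 and C4 are its inner carbons. The barriers told here are electronic energies, all at B3LYP-D3(BJ)/def2-SVP; the geometries are those optimised in the gas phase, and a solvent model enters by single-point energies on them; every barrier is taken from the reactant at its lowest located minimum. In the gas phase this step's barrier is 11.2 kcal/mol; in a conductor-like polarizable continuum model of toluene it is 11.5 kcal/mol: the change of medium shifts the barrier by +0.3 kcal/mol. Taking the 345 counted steps of the class together, eight of ten shifts lie from +0.5 kcal/mol to +1.2 kcal/mol, around a median of +1.0 kcal/mol; this step, itself counted, lies below that span. If a further step of this class is in question, the barrier in the gas phase plus 1.0 kcal/mol serves as the estimate of the one in the conductor-like model of toluene, in most cases within 0.5 kcal/mol, the farthest that the span runs from its median; the margin takes up the spread of the shift: how near a continuum model comes to a real solvent is another matter. Worked through for this step, 11.2 kcal/mol plus 1.0 kcal/mol equals 12.2 kcal/mol; in the conductor-like model of toluene the calculation finds 11.5 kcal/mol, and that leaves 0.7 kcal/mol, outside the margin; the barrier in the gas phase, left as it is, lies 0.3 kcal/mol from the value computed in the conductor-like model of toluene: nearer than the rule's estimate.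

How often such an estimate holds was counted on some computed cases of the class; for further cases it may hold less often.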